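`CC(=O)[C:4]1=[CH:11][C@H:6]2[CH:8]=[C:9](c3ccccc3)[C@@H:7]1[C:5](=O)[O:1]2`

When people quote the barrier of a step like this one, which number do they actually mean?

Take the two bonds that have to break, C7-C5 and C6-O1, in this reaction: `CC(=O)[C:4]1=[CH:11][C@H:6]2[CH:8]=[C:9](c3ccccc3)[C@@H:7]1[C:5](=O)[O:1]2>>O=[C:5]=[O:1].CC(=O)[c:4]1[cH:7][c:9](-c2ccccc2)[cH:8][cH:6][cH:11]1`. No new pair of atoms becomes bonded. C7 and C6 are joined by a two-atom bridge of C5 and O1, and C5 also carries a carbonyl oxygen. That bridge leaves as carbon dioxide, in which O1-C5 rises to a double bond. The six-membered ring of C4, C7, C9, C8, C6 and C11 remains, with the acetyl group on C4 and the phenyl group on C9, and its single and double bonds all become aromatic. As drawn, from left to right, this step is a retro-Diels-Alder loss of carbon dioxide from the bicyclic adduct of a 2-pyrone and an alkyne.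

Between those two ends lies a saddle point, and your question comes down to this: how high is it, in which kind of energy, at which level, and in which medium? Does the answer move when one of those choices changes, and in which direction?

We need a reference to begin with. Unless something else is named, an energy here is an electronic energy at ωB97M-V/def2-TZVP on geometries from B3LYP-D3(BJ)/def2-SVP in the gas phase, and a barrier is counted from the reactant at its lowest located minimum. On that footing, the calculation arrives at a barrier in electronic energy above the reactant at its lowest located minimum at ωB97M-V/def2-TZVP//B3LYP-D3(BJ)/def2-SVP in the gas phase that comes to 19.5 kcal/mol.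

Now walk through the kinds of energy. Zero-point energy is the vibrational energy that a molecule retains even in its lowest vibrational state. With that term included, the step shows a barrier in electronic energy with zero-point energy above the reactant at its lowest located minimum at ωB97M-V/def2-TZVP//B3LYP-D3(BJ)/def2-SVP in the gas phase that comes to 17.9 kcal/mol. Thermal terms come next, and enthalpy brings a barrier in enthalpy above the reactant at its lowest located minimum at ωB97M-V/def2-TZVP//B3LYP-D3(BJ)/def2-SVP in the gas phase that comes to 18.0 kcal/mol. The free energy comes out as a barrier in free energy (harmonic, 1 atm) above the reactant at its lowest located minimum at ωB97M-V/def2-TZVP//B3LYP-D3(BJ)/def2-SVP in the gas phase that comes to 18.0 kcal/mol. Treating the low modes differently brings a barrier in free energy (low modes after Grimme, 1 atm) above the reactant at its lowest located minimum at ωB97M-V/def2-TZVP//B3LYP-D3(BJ)/def2-SVP in the gas phase that comes to 17.9 kcal/mol. The standard state is the last choice of this kind. The harmonic treatment offers a barrier in free energy (harmonic, 1 M) above the reactant at its lowest located minimum at ωB97M-V/def2-TZVP//B3LYP-D3(BJ)/def2-SVP in the gas phase that comes to 18.0 kcal/mol. The other treatment of the low modes offers a barrier in free energy (low modes after Grimme, 1 M) above the reactant at its lowest located minimum at ωB97M-V/def2-TZVP//B3LYP-D3(BJ)/def2-SVP in the gas phase that comes to 17.9 kcal/mol.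

What happens when the structures stay fixed and only the method for the energy changes? On the geometries optimised at B3LYP-D3(BJ)/def2-SVP, the saddle point's and those of the minima on both sides, the barrier in electronic energy above the reactant at its lowest located minimum in the gas phase comes to 15.0 kcal/mol at B3LYP-D3(BJ)/def2-SVP, 14.9 kcal/mol at B3LYP/6-31G(d), 18.6 kcal/mol at PBE0-D3(BJ)/def2-SVP, 20.0 kcal/mol at ωB97X-D/def2-SVP and 19.5 kcal/mol at ωB97M-V/def2-TZVP. Take the changes one at a time. Going from B3LYP-D3(BJ)/def2-SVP to B3LYP/6-31G(d)//B3LYP-D3(BJ)/def2-SVP, in electronic energy in the gas phase, moves the barrier, counted from the reactant at its lowest located minimum, by 0.1 kcal/mol, which counts as about the same. Next, going from B3LYP-D3(BJ)/def2-SVP to PBE0-D3(BJ)/def2-SVP//B3LYP-D3(BJ)/def2-SVP, in electronic energy in the gas phase, raises the barrier, counted from the reactant at its lowest located minimum, by 3.6 kcal/mol. Then, going from B3LYP-D3(BJ)/def2-SVP to ωB97X-D/def2-SVP//B3LYP-D3(BJ)/def2-SVP, in electronic energy in the gas phase, raises the barrier, counted from the reactant at its lowest located minimum, by 5.0 kcal/mol.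

The surrounding medium is the last thing to vary. Going from the gas phase to a conductor-like polarizable continuum model of acetonitrile at B3LYP-D3(BJ)/def2-SVP, in electronic energy, moves the barrier, counted from the reactant at its lowest located minimum, by 0.4 kcal/mol, which counts as about the same, and going from the gas phase to the SMD (solvation model based on density) continuum model of acetonitrile at B3LYP-D3(BJ)/def2-SVP, in electronic energy, moves the barrier, counted from the reactant at its lowest located minimum, by 0.3 kcal/mol, which counts as about the same. Then, going from the gas phase to a conductor-like polarizable continuum model of toluene at B3LYP-D3(BJ)/def2-SVP, in electronic energy, moves the barrier, counted from the reactant at its lowest located minimum, by 0.3 kcal/mol, which counts as about the same, and going from the gas phase to the SMD (solvation model based on density) continuum model of toluene at B3LYP-D3(BJ)/def2-SVP, in electronic energy, moves the barrier, counted from the reactant at its lowest located minimum, by 0.2 kcal/mol, which counts as about the same.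

That leaves where the step leads: to carbon dioxide and the substituted ring. The step has a reaction energy in electronic energy between the minima at the two ends of the path at B3LYP-D3(BJ)/def2-SVP in the gas phase that comes to -52.8 kcal/mol. The path shows a reaction energy in electronic energy between the minima at the two ends of the path at ωB97M-V/def2-TZVP//B3LYP-D3(BJ)/def2-SVP in the gas phase that comes to -47.6 kcal/mol.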